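Note for later, start from the drawing: `CC(C)(C)[CH:1]=[N+:4]=[N-:8].CS[CH:3]=[CH2:6]>>CS[C@H:3]1[C@H:1](C(C)(C)C)[N:4]=[N:8][CH2:6]1`. Left of the arrow stand two molecules, the diazo compound `CC(C)(C)[CH:1]=[N+:4]=[N-:8]` and the alkene `[CH2:6]=[CH:3]SC`. On the diazo side, C1 carries one hydrogen and a tert-butyl group, whose quaternary carbon is bonded directly to C1. C1 is double-bonded to N4, and N4 is double-bonded to the terminal N8. The formal charges as drawn are plus on N4 and minus on N8. On the alkene side, C3 carries one hydrogen and a methylsulfanyl group, attached through sulfur. C3 is double-bonded to C6, a bare methylene end with two hydrogens and no substituent.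

As drawn, from left to right, this step is a 1,3-dipolar cycloaddition of a diazo compound to an alkene.

Now the bonds, by label. Two bonds form. The new bond C1-C3 joins the two substituted carbons, and the new bond N8-C6 joins the terminal nitrogen to the methylene end. C1-N4 drops to a single bond, and C3-C6 drops to a single bond. No bond is drawn as breaking, and every atom of both molecules stays in the one product. At the saddle point, the reacting atoms C1, N4, N8, C6 and C3 form a ring of five atoms.

New in the product is a five-membered ring of three carbons and two neighbouring nitrogens, with a double bond between the nitrogens and no formal charges. The tert-butyl group on C1 and the methylsulfanyl group on C3 now stand on neighbouring ring carbons, each carbon keeps one hydrogen, and both are drawn as stereocentres with a defined configuration.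

Barriers from the separated molecules, in electronic energy, in the gas phase, on geometries optimised at B3LYP-D3(BJ)/def2-SVP. 22.3 kcal/mol at B3LYP/def2-SVP, 12.7 kcal/mol at B3LYP-D3(BJ)/def2-SVP: this step's barrier moves by -9.6 kcal/mol between the two. Its class, 633 steps computed alike, has a median of -8.4 kcal/mol for that change, with eight of ten from -10.2 kcal/mol to -6.8 kcal/mol: this step lies inside that span. In eight of ten or more of these steps the class's median, added to the barrier at B3LYP/def2-SVP, gave the barrier at B3LYP-D3(BJ)/def2-SVP to within 1.8 kcal/mol: on a next step of the class computed alike allow for that much. For this step the sum is 13.9 kcal/mol and the barrier at B3LYP-D3(BJ)/def2-SVP 12.7 kcal/mol: 1.2 kcal/mol apart, within the allowance.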